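`[BH3-:7][NH3+:5].C[C@@H](c1ccccn1)[CH:3]=[O:1]`

The aldehyde carbon C3 carries one hydrogen and is double-bonded to O1, and beside it stands a carbon bearing a methyl group, a hydrogen and a pyridine ring, joined through the ring carbon next to the ring nitrogen: `[BH3-:7][NH3+:5].C[C@@H](c1ccccn1)[CH:3]=[O:1]>>[BH2:7][NH2:5].C[C@@H](c1ccccn1)[CH2:3][OH:1]`. As drawn, from left to right, this step is a transfer of two hydrogens from an amine borane to a carbonyl group.

In the amine borane, B7 and N5 are bonded to each other and each carries three hydrogens; B7 bears a formal negative charge and N5 a formal positive one. H7 is one of the hydrogens on B7, and H5 is one of those on N5. H7 passes from B7 to C3: B7-H7 breaks and H7-C3 forms. H5 passes from N5 to O1: H5-N5 breaks and H5-O1 forms. C3-O1 drops to a single bond, which gives an alcohol with two hydrogens on C3 and the former H5 on O1. The other product has two hydrogens on B7 and two on N5, and neither atom bears a formal charge.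

Barriers are told in electronic energy, at B3LYP-D3(BJ)/def2-SVP; the zero of every barrier is the separated molecules; a solvent model enters by single points alone, on the geometries optimised in the gas phase. This step's barrier stands at 6.4 kcal/mol in a conductor-like polarizable continuum model of acetonitrile and at 7.4 kcal/mol in the SMD (solvation model based on density) continuum model of acetonitrile, and the shift is +1.0 kcal/mol. With 292 steps of this class counted, the median of the shifts is +1.4 kcal/mol, and +1.1 kcal/mol to +1.6 kcal/mol is the span of eight in ten; this step, itself counted, lies below that span. Where a further step of this class comes in, its barrier in the conductor-like model of acetonitrile plus 1.4 kcal/mol stands for the one in the SMD model of acetonitrile, the margin being 0.3 kcal/mol (so far does the span reach from its median); the margin is on the shift alone, not on how true either model is. With this step's own numbers the rule reads 6.4 kcal/mol plus 1.4 kcal/mol, or 7.8 kcal/mol; in the SMD model of acetonitrile the calculation finds 7.4 kcal/mol, so that 0.4 kcal/mol lies between the two, outside the margin; the barrier in the conductor-like model of acetonitrile, left as it is, lies 1.0 kcal/mol from the value computed in the SMD model of acetonitrile.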